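Reading the drawings first. Both reactions start from the parent ketene, `[CH2:2]=[C:4]=O`, and its partner is a ketene with two groups on its end carbon: `C[C:1](C)=[C:5]=O` in the methyl member and `C[C:1](=[C:5]=O)[Si](C)(C)C` in the trimethylsilyl member. C2 is the methylene end of the parent ketene and C4 is its carbonyl carbon. C5 is the carbonyl carbon of the partner and C1 is the carbon joined to it. C1 carries one methyl group in both members. Its other group is the one that varies: a second methyl, or a trimethylsilyl group attached through silicon. So the change stands right on an atom that gains a bond, and C2, C4 and C5 carry the same groups in both members.

Two new bonds form, C2-C5 and C4-C1, while C2-C4 and C1-C5 each drop to a single bond. The product in each case is a four-membered ring with two carbonyl groups: `CC1(C)C(=O)CC1=O` and `CC1([Si](C)(C)C)C(=O)CC1=O`.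

What would the swap do? The forecaster reasoned that the silicon-carbon bond would conjugate with the cumulated double bonds and stabilize the silyl ketene as a reactant. It expected this stabilization to be lost as C1 pyramidalized and the cumulene was consumed. It thought the group would also be a burden on a carbon turning quaternary inside the forming ring. The forecaster concluded that the methyl member would have the lower barrier and that the lost stabilization would be the main term. It guessed a size for the gap as well.

Energies are given in electronic energy at ωB97M-V/def2-TZVP//B3LYP-D3(BJ)/def2-SVP in the gas phase, unless something else is named, and a barrier is counted from the separated molecules. The blind forecast that the methyl member would have the lower barrier holds: the barrier in electronic energy above the separated molecules at ωB97M-V/def2-TZVP//B3LYP-D3(BJ)/def2-SVP in the gas phase for the trimethylsilyl member, 29.9 kcal/mol, is higher than that for the methyl member, 22.7 kcal/mol. As for the size of the gap, the blind forecast of 4.0 kcal/mol for the gap by which the methyl member would lie below the other, both barriers taken in electronic energy above the separated molecules at ωB97M-V/def2-TZVP//B3LYP-D3(BJ)/def2-SVP in the gas phase, came out 3.2 kcal/mol too small. The barrier in electronic energy above the separated molecules at ωB97M-V/def2-TZVP//B3LYP-D3(BJ)/def2-SVP in the gas phase of the methyl member lies 7.2 kcal/mol below that of the trimethylsilyl member. For comparison, the barrier in electronic energy above the separated molecules at B3LYP-D3(BJ)/def2-SVP in the gas phase for the trimethylsilyl member, 24.7 kcal/mol, is higher than that for the methyl member, 18.2 kcal/mol.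

Now the two transition states. The varied group stands on C1. The bond to look at now is C4-C1. C4-C1 at the transition state of the trimethylsilyl member, 2.64 Å, is shorter than that bond at the transition state of the methyl member, 2.73 Å.

What about the other forming bond and the remaining reacting atoms? Bond orders are Wiberg bond orders in the IAO basis and charges are IAO charges, at B3LYP-D3(BJ)/def2-SVP. The two members are about the same in the C2-C5 distance, the charge on C2, the charge on C4 and the charge on C5, all at the transition state. On C1 itself, the charge on C1 at the transition state of the methyl member, -0.14 e, is more positive than that at the transition state of the trimethylsilyl member, -0.43 e.

How do the two forming bonds compare inside each member? C2-C5 is further along than C4-C1 at the transition state of the methyl member, and at the transition state of the trimethylsilyl member, C2-C5 is further along than C4-C1. Along the path, the transition state is central in both members.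

Then the end of the step, the relaxed product against the separated ketenes: the reaction energy in electronic energy between the separate, relaxed molecules of the two sides at ωB97M-V/def2-TZVP//B3LYP-D3(BJ)/def2-SVP in the gas phase for the methyl member, -28.8 kcal/mol, is lower than that for the trimethylsilyl member, -25.2 kcal/mol.

Does the C4-C1 distance at the transition state go along with the barrier in this pair?

In this pair the lower barrier in electronic energy above the separated molecules at ωB97M-V/def2-TZVP//B3LYP-D3(BJ)/def2-SVP in the gas phase goes with the longer C4-C1 distance at the transition state.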